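How high is the barrier that separates the two forms of this molecule? Turn to the drawing: `COC[C@H:1]1CC[CH2:3][N:4]1[C:5](=[O:2])[C:6]1=C(C)Nc2ccnn2[C@H]1c1ccc(Cl)c(Cl)c1`

The moving part is C5-N4, which joins the carbonyl carbon C5 to N4 of the five-membered ring, where C1 carries a methoxymethyl arm and C3 is a ring methylene. No bond forms or breaks: this is a rotation around the carbon-nitrogen bond of a tertiary amide. On the acyl side, C5 is bonded to C6, an alkene carbon whose partner carries a methyl group and a ring amino nitrogen. The energies and structures were computed with a neural network potential, OrbMol v2.

The forecaster had a note on the starting form, the drawing and the kind of step, and no number. It reasoned that N4, a nitrogen in a five-membered ring, was a good donor feeding the carbonyl at C5, which on its own pointed to a substantial barrier. It then judged that the acyl side lowered that barrier, as the ring amino nitrogen at the far end of the alkene pushed density through the double bond into the carbonyl and N4 was needed less. It also held that the crowded alkene likely sat twisted from the amide plane, which limited that donation somewhat, and that the substituted C1 with its methoxymethyl arm strained the planar amide, a strain partly released on rotation. At the saddle it pictured N4 pyramidalising and its lone pair leaving the carbonyl, while the carbonyl regained conjugation with the enamine. It therefore placed the barrier below that of a plain amide and let the axis stretch to near a single-bond value, held back a little by the unsaturated carbon partner.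

The scale is gas-phase electronic energy, from the starting minimum. The answer is a climb of 11.4 kcal/mol to the saddle point. One starting conformer underlies the barrier. The guess of 14.5 kcal/mol for the barrier turned out 3.1 kcal/mol too high. Just one of the two ways over the top was calculated. The end lies at -0.3 kcal/mol against the start, which counts as level.

The torsions trace the path. In the first minimum the torsion O2-C5-N4-C3 is about 175°, at the saddle point 72°, in the second minimum about 5°. The torsion O2-C5-N4-C1 is about -5° in the first minimum, -58° in the transition state and about -165° in the second minimum. The side of O2 is held by C1 in the first minimum and by C3 in the second minimum. At the transition state C1 and C3 straddle the carbonyl plane and lean toward O2.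

The axis comes next. C5-N4 runs from 1.35 Å through 1.43 Å in the transition structure to 1.36 Å. For the axis at the saddle point the guess stood at 1.44 Å, 0.01 Å too long. At the saddle point the total of the bond angles around N4 comes to about 340°; it is 360° in the first minimum and 359° in the second minimum.

The remaining bonds complete the account. In the first minimum C5-C6 is 1.50 Å, at the transition state 1.46 Å, in the second minimum 1.50 Å. C5-O2 is 1.23 Å in the first minimum, 1.22 Å at the saddle point and 1.23 Å in the second minimum. A turn about C5-C6 comes with the motion. OrbMol v2 imitates ωB97M-V/def2-TZVPD.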